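`CO[C:4](=[CH2:6])[O:3][CH2:8][C:7]#[C:1]C1CCCC1`

We want C6-C1 made and O3-C8 broken in `CO[C:4](=[CH2:6])[O:3][CH2:8][C:7]#[C:1]C1CCCC1>>CO[C:4]([CH2:6][C:1](C1CCCC1)=[C:7]=[CH2:8])=[O:3]`. As drawn, from left to right, this step is a propargyl Claisen-type [3,3]-sigmatropic rearrangement to an allene.

Let us read the left side slowly, atom by atom, on the board. C4 carries the methoxy group, a double bond to the methylene end C6, and O3. O3 is joined to C8, a methylene group, and C8 is joined to C7. C7 is tied to C1 by a triple bond, and C1 bears the cyclopentyl ring. Walking the chain gives C6, C4, O3, C8, C7, C1, with the new bond joining its two ends, and the reacting atoms form a ring of six atoms at the transition state.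

Now the right side. The methoxy group stays on C4 and the cyclopentyl ring stays on C1. C4 now belongs to an ester group: C4-O3 rises to a double bond and C6-C4 drops to a single bond. C8-C7 rises to a double bond, and the triple bond C7-C1 ends up as a double bond. That places C7 at the centre of the allene, with C8 as its methylene end.

We need our conventions on the board. Unless something else is named, barriers are counted from the minimum at the reactant end of the path and given in electronic energy, in the gas phase, at B3LYP-D3(BJ)/def2-SVP. Likewise, the bond orders are of Wiberg's kind, in the IAO basis and the charges are IAO charges. The path has a single stage.

Where do C6-C1 and O3-C8 stand on the climb? 23% into the stretch of the path in which the bonds change, the electronic energy at B3LYP-D3(BJ)/def2-SVP in the gas phase stands at 14.7 kcal/mol above the minimum at the reactant end of the path; C6-C1 is 2.44 Å long (bond order 0.14), O3-C8 is 1.58 Å long (0.76).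

Where does the transition state lie? The transition state lies at 38% of the stretch of the path in which the bonds change.

How high is that saddle point? The calculation gives a 17.3 kcal/mol barrier at B3LYP-D3(BJ)/def2-SVP in the gas phase, in electronic energy, above the minimum at the reactant end of the path. Right beside it stands a 21.9 kcal/mol barrier at ωB97M-V/def2-TZVP//B3LYP-D3(BJ)/def2-SVP in the gas phase, in electronic energy, above the minimum at the reactant end of the path.

Do the bond orders make this transition state early or late? Early or late is judged here by the bond orders: on average the two forming and breaking bonds have come 34% of their way at the transition state (early under 40%, late over 60%), which makes it early; the place on the way, in per cent of the stretch, is a second measure.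

Over the pass, our eyes go back to the pair C6 and C1, and to the pair O3 and C8. 77% into the stretch of the path in which the bonds change, the electronic energy at B3LYP-D3(BJ)/def2-SVP in the gas phase stands at 4.4 kcal/mol below the minimum at the reactant end of the path; C6-C1 is 1.84 Å long (bond order 0.77), O3-C8 is 2.15 Å long (0.12).

From the point at 77% of that stretch the energy has 36.6 kcal/mol yet to fall to the minimum at the product end of the path. In the calculation, the step as a whole has a -41.0 kcal/mol reaction energy at B3LYP-D3(BJ)/def2-SVP in the gas phase, in electronic energy, between the minima at the two ends of the path.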